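`C[N:1](C)[CH:9](C)[CH2:3][O:4]N`

The ring in which the bonds change has four atoms at the saddle point of this step: N1, C3, O4 and C9. The reaction as drawn is `C[N:1](C)[CH:9](C)[CH2:3][O:4]N>>C[N:1](C)[CH2:3][CH:9](C)[O:4]N`. The bonds that change in this step: a carbon-nitrogen bond forms, a carbon-oxygen bond forms, a carbon-nitrogen bond breaks and a carbon-oxygen bond breaks; the members of its class, steps that start from one molecule, drawn from two public data sets and recomputed here, share this pattern. For the class it counts which bonds change and which of them share an atom, nothing else in the molecule; no member has more than 9 non-hydrogen atoms.

The reactant is an open-chain molecule with no formal charge on any atom. Its two reacting carbons, C9 and C3, are neighbours. C9 bears a methyl group, a hydrogen and N1. N1 is a tertiary amine nitrogen: two methyl groups sit on it, and its third bond runs to C9. C3 is a methylene carbon with two hydrogens and O4. O4 stands between C3 and a terminal amino group, which places an oxygen and a nitrogen side by side at that end of the chain. At C9, the bond C9-N1 breaks and C9-O4 forms. At C3, the bond C3-O4 breaks and C3-N1 forms. In the product, `C[CH:9]([CH2:3][N:1](C)C)[O:4]N`, the methylene carbon C3 now bears the dimethylamino group, and C9, beside its methyl group and hydrogen, now bears the oxygen with its amino group.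

The two barriers told here count from the minimum at the reactant end of the path; in this class one molecule passes through the saddle point; all at B3LYP-D3(BJ)/def2-SVP in the gas phase, the geometries and harmonic frequencies too. To the electronic barrier is added the change in zero-point energy, the energy that a molecule's vibrations keep even at absolute zero. This step has an electronic barrier of 78.5 kcal/mol; with zero-point energy it stands at 75.7 kcal/mol: a correction of -2.8 kcal/mol. Four in five of 104 counted steps of the class show a correction from -4.6 kcal/mol to -2.8 kcal/mol, median -4.0 kcal/mol; this step's correction lies at the upper end of that range. A margin of 1.2 kcal/mol around the electronic barrier less 4.0 kcal/mol took in at least four in five of these steps: keep it for a further step. For this step the median correction gives 74.5 kcal/mol, the computed barrier 75.7 kcal/mol: a gap of 1.2 kcal/mol, inside the margin.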